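Notes on this one, structures first: `C[C:9]1=[C:1](C#N)[CH2:3]S[CH2:6]1>>C[c:9]1[c:1](C#N)[cH:3]s[cH:6]1.[H][H]`. The ring has five members, with sulfur flanked by C6 and C3. C3 carries H3 and stands next to C1, which bears the cyano group. C6 carries H6 and stands next to C9, which bears the methyl group. C1 and C9 are the two carbons of the double bond in the reactant, so each substituent sits one atom away from a carbon that loses hydrogen. As drawn, from left to right, this step is a loss of dihydrogen from a five-membered ring (a 1,4-elimination across the ring). As drawn, H3-C3 and C6-H6 break and H3-H6 forms.

What should that cost? The forecaster reasoned that two strong carbon-hydrogen bonds would have to be largely broken before the hydrogen-hydrogen bond and the stabilisation of the product ring could develop. It judged the methyl and cyano groups too remote from the departing hydrogens to shift the barrier much. It thought the sulfur ring would give slightly weaker stabilisation in the transition state, and it expected a barrier a little above that of the plain carbocycle. For the whole step, the forecaster reasoned that trading two carbon-hydrogen bonds for one hydrogen-hydrogen bond would be costly. It expected the stabilisation of the product ring to pay back only part of that cost, so the step should be uphill.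

Now the numbers, convention first: unless something else is named, an energy here is an electronic energy at ωB97M-V/def2-TZVP on geometries from B3LYP-D3(BJ)/def2-SVP in the gas phase and a barrier is counted from the reactant at its lowest located minimum. The calculation puts the step at a barrier of 64.2 kcal/mol at ωB97M-V/def2-TZVP//B3LYP-D3(BJ)/def2-SVP in the gas phase, in electronic energy, above the reactant at its lowest located minimum. The blind forecast of 49.0 kcal/mol for the barrier in electronic energy above the reactant at its lowest located minimum at ωB97M-V/def2-TZVP//B3LYP-D3(BJ)/def2-SVP in the gas phase turned out 15.2 kcal/mol too low.

Where does the count start? The reactant here is a single molecule. A second starting point comes with the path itself, and the calculation also holds a barrier of 64.2 kcal/mol at ωB97M-V/def2-TZVP//B3LYP-D3(BJ)/def2-SVP in the gas phase, in electronic energy, above the minimum at the reactant end of the path.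

Next, the level of theory. Keeping the structures of the saddle point and of the minima on both sides as B3LYP-D3(BJ)/def2-SVP gave them, the barrier in electronic energy above the reactant at its lowest located minimum in the gas phase is 60.8 kcal/mol at B3LYP-D3(BJ)/def2-SVP, 65.2 kcal/mol at B3LYP-D3(BJ)/6-31G(d), 61.1 kcal/mol at B3LYP-D3(BJ)/def2-TZVP and 64.2 kcal/mol at ωB97M-V/def2-TZVP. Two shifts are worth writing down. Set against B3LYP-D3(BJ)/def2-SVP, B3LYP-D3(BJ)/6-31G(d)//B3LYP-D3(BJ)/def2-SVP raises the barrier, counted from the reactant at its lowest located minimum, by 4.4 kcal/mol; both barriers are in electronic energy in the gas phase. Set against B3LYP-D3(BJ)/def2-SVP, B3LYP-D3(BJ)/def2-TZVP//B3LYP-D3(BJ)/def2-SVP moves the barrier, counted from the reactant at its lowest located minimum, by 0.3 kcal/mol: the two values count as about the same; both barriers are in electronic energy in the gas phase.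

Continuum solvent comes last, two models for each of two solvents. At B3LYP-D3(BJ)/def2-SVP, in electronic energy, a conductor-like polarizable continuum model of acetonitrile in place of the gas phase moves the barrier, counted from the reactant at its lowest located minimum, by 0.6 kcal/mol: the two values count as about the same; at B3LYP-D3(BJ)/def2-SVP, in electronic energy, the SMD (solvation model based on density) continuum model of acetonitrile in place of the gas phase raises the barrier, counted from the reactant at its lowest located minimum, by 1.2 kcal/mol. Then the second solvent. At B3LYP-D3(BJ)/def2-SVP, in electronic energy, a conductor-like polarizable continuum model of toluene in place of the gas phase moves the barrier, counted from the reactant at its lowest located minimum, by 0.3 kcal/mol: the two values count as about the same; at B3LYP-D3(BJ)/def2-SVP, in electronic energy, the SMD (solvation model based on density) continuum model of toluene in place of the gas phase moves the barrier, counted from the reactant at its lowest located minimum, by 0.9 kcal/mol: the two values count as about the same.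

Finally, where the step leads. The path closes with a reaction energy of 16.1 kcal/mol at ωB97M-V/def2-TZVP//B3LYP-D3(BJ)/def2-SVP in the gas phase, in electronic energy, between the minima at the two ends of the path. Its ends also show a reaction energy of 15.5 kcal/mol at B3LYP-D3(BJ)/def2-SVP in the gas phase, in electronic energy, between the minima at the two ends of the path. Last comes a reaction energy of 17.1 kcal/mol at ωB97M-V/def2-TZVP//B3LYP-D3(BJ)/def2-SVP in the gas phase, in electronic energy, between the separate, relaxed molecules of the two sides. The blind forecast of 9.0 kcal/mol for the reaction energy in electronic energy between the separate, relaxed molecules of the two sides at ωB97M-V/def2-TZVP//B3LYP-D3(BJ)/def2-SVP in the gas phase turned out 8.1 kcal/mol too low.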